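Take the reaction as drawn, and read off the groups on and beside the reacting atoms: `COC(=O)[C@:1]12O[C@H:6]([CH:3]=[CH:4]1)[C:7](C(F)(F)F)=[C:5]2C(F)(F)F>>COC(=O)[c:1]1o[cH:6][c:7](C(F)(F)F)[c:5]1C(F)(F)F.[CH:4]#[CH:3]`. The step drawn here, read from left to right, is a retro-Diels-Alder loss of an alkyne from a 7-oxanorbornadiene to a furan. What do you see on the left? The reactant is one bicyclic molecule with seven ring atoms, six of them carbon and one oxygen. Now look at C1: it carries a methyl ester, joined through the carbonyl carbon, and it is bonded to the bridging oxygen. The other partner of that oxygen is C6, which carries one hydrogen. C1 and C6 are the two bridgeheads. What stands next to them? On one side you have C5, bonded to C1, and C7, bonded to C6; each of these carbons bears a trifluoromethyl group, and a double bond joins them. On the other side you have C4, bonded to C1, and C3, bonded to C6; each holds one hydrogen, and they too are joined by a double bond. Which bonds go? C1-C4 and C6-C3 break. Which bonds are new? Between atoms that were apart, none: every bond on the right joins two atoms already bonded on the left. What stands on the right, then? Two molecules. One is the alkyne, made of C3 and C4 with their hydrogens, and C3-C4 is a triple bond there. The other is the furan, a five-membered ring with one oxygen. Draw that ring with localised bonds, and you see that C1-C5 rises to a double bond, C7-C6 rises to a double bond, and C5-C7 drops to a single bond. All energies are electronic energies in the gas phase; reaction energies are differences between the separate, relaxed molecules of the two sides; the geometries come from B3LYP-D3(BJ)/def2-SVP and stay the same at both levels. This step's reaction energy is 6.7 kcal/mol at B3LYP/def2-SVP and 13.6 kcal/mol at B3LYP-D3(BJ)/def2-SVP; that is a shift of +6.9 kcal/mol. Within the class, over 242 counted steps, shifts run from +5.5 kcal/mol to +10.2 kcal/mol in eight cases of ten, with a median of +7.0 kcal/mol; this step, one of those counted, lies inside that span. Given a further step of the class, its reaction energy at B3LYP/def2-SVP plus 7.0 kcal/mol stands for the one at B3LYP-D3(BJ)/def2-SVP, usually to within 3.2 kcal/mol (how far that span reaches from its median); what the margin covers is the shift's spread among the counted steps, not the error of either level. On this step: 6.7 kcal/mol plus 7.0 kcal/mol gives 13.7 kcal/mol, against 13.6 kcal/mol at B3LYP-D3(BJ)/def2-SVP, a gap of 0.1 kcal/mol, inside the margin.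

How often such an estimate holds was counted on some computed cases of the class; for further cases it may hold less often.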